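The forecaster pictured the carbonyl carbon being pushed out as carbon monoxide while the hydroxy(methyl)amino nitrogen shifts to the imine carbon. The structures themselves can be set side by side. The reactant is `[H]/N=[C:2](\C#N)[C:9](=[O:8])[N:6](C)O`, in which C9 carries the oxygen O8 and is bonded both to C2 and to N6. The products are `[O+:8]#[C-:9]` and `[H]/N=[C:2](\C#N)[N:6](C)O`. Between these pictures C9-C2 breaks, N6-C9 breaks and N6-C2 forms, so the three reacting atoms C2, C9 and N6 make up a ring of three atoms at the saddle point.

The forecaster reasoned that the cyano group and the imine nitrogen on the imine carbon would draw electron density away from it, so that a nitrogen lone pair could attack there. It thought the lone pair of the migrating nitrogen to be partly tied up with the carbonyl group, but it expected the hydroxy substituent to keep that nitrogen nucleophilic enough once the amide conjugation was given up. The forecaster argued that breaking two bonds at one carbon within a three-membered array should be costly, and that the sacrifice of amide conjugation should add to the cost. The barrier was therefore expected to lie above what the forecaster thought usual for simple rearrangements. For the geometry the forecaster pictured the nitrogen bridging its two carbon neighbours about evenly. The new bond was expected to be somewhat long because it would be only partly made, and the breaking bond from nitrogen to the carbonyl carbon was expected to be stretched from its amide length but not severed. The forecaster judged that the stability of carbon monoxide and the loss of conjugation should roughly cancel, so that the reaction would be close to thermoneutral and the transition state central.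

The geometry of the three-membered ring comes next. The calculation gives N6-C2 at 1.65 Å and C9-C2 at 1.62 Å and N6-C9 at 1.72 Å at the transition state. For what follows on the bonds, bond orders are Wiberg bond orders in the IAO basis and charges are IAO charges, at B3LYP-D3(BJ)/def2-SVP on the data set's geometries. The calculation finds N6-C2 with a bond order of 0.68 at the transition state, C9-C2 with a bond order of 0.72 and N6-C9 with a bond order of 0.60. The carbonyl bond appears as C9-O8 with a bond order of 2.09. On how far each ring bond has changed: N6-C2 has made 57% of its change in bond order, and N6-C9 has made 53% of its change in bond order. For the carbon-carbon bond, C9-C2 has made 21% of its change in bond order. Across the ring, on average the three forming and breaking bonds stand at 43% of their change in bond order, and the calculation assigns a synchronicity of 0.74 at the transition state.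

The question of height remains, and for it a convention is needed: barriers are counted from the reactant as the data set optimised it on its own; unless something else is named they are given in electronic energy, in the gas phase, at B3LYP-D3/TZVP. The RGD1 data set reports no path followed from this saddle point at a DFT level; it assigned the saddle point to this reaction with a trained classifier; the energies, at B3LYP-D3/TZVP, are the set's own, and the bond orders and charges are ours, at B3LYP-D3(BJ)/def2-SVP on the set's geometries. For the forward direction the calculation gives a barrier in electronic energy at B3LYP-D3/TZVP in the gas phase (above the reactant as the data set optimised it on its own) that comes to 68.6 kcal/mol. The balance between the two sides is an 8.7 kcal/mol reaction energy in electronic energy at B3LYP-D3/TZVP in the gas phase (between the molecules of the two sides, each as the data set optimised it on its own). For the way back the calculation gives a reverse barrier of 59.9 kcal/mol in electronic energy at B3LYP-D3/TZVP in the gas phase (above the separate products, each as the data set optimised it on its own).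

The verdicts can now be taken item by item. On the barrier: the blind forecast of 48.0 kcal/mol for the barrier in electronic energy at B3LYP-D3/TZVP in the gas phase (above the reactant as the data set optimised it on its own) lies 20.6 kcal/mol under the calculated value. On the new bond: the blind forecast of 1.85 Å for N6-C2 at the transition state is 0.20 Å longer than the calculated value. On the breaking bond at nitrogen: the forecast of 1.75 Å for N6-C9 is 0.03 Å longer than the calculated value and counts as a hit. On the position of the saddle point: the blind forecast that the transition state would be central holds: this is a central transition state.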